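Which bonds change in `CC(=O)N[C@H]1C[C@@H:8]2[CH:6]=[CH:3][C@H:4]1[N:9]=[N:7]2>>CC(=O)N[C@H]1C[CH:8]=[CH:6][CH:3]=[CH:4]1.[N:7]#[N:9]`, and what margin does a further step of this kind need on its barrier?

The step drawn here, read from left to right, is a retro-Diels-Alder loss of dinitrogen from the bridged adduct of an azine and an alkene or allene.

The two bonds to break are C8-N7 and N9-C4, the links that tie the nitrogen bridge to the carbon skeleton. The reactant is a bicycle with C8 and C4 as its bridgeheads, and three bridges of two atoms each span them. One bridge is the nitrogen pair, with N7 on C8, N9 on C4 and a double bond between them. The second is the alkene pair C6 and C3, with C6 on C8 and C3 on C4. The third is a saturated pair of carbons: the one on C8 is a methylene, and the one on C4 bears the acetamide group through its nitrogen. C8 and C4 each carry one hydrogen.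

Two molecules come out of the step. N7-N9 is the triple bond of dinitrogen. In the cyclohexadiene, C8-C6 and C4-C3 each rise to a double bond, and C3-C6 drops to a single bond.

In the steps of this class one molecule passes through the saddle point; either barrier is a height above the reactant at its lowest located minimum; energies, harmonic frequencies and geometries are from B3LYP-D3(BJ)/def2-SVP, gas phase. No vibration is ever at rest; what all of them keep at absolute zero is the zero-point energy, and its change enters the barrier. A barrier of 4.7 kcal/mol with zero-point energy stands beside this step's electronic barrier of 6.5 kcal/mol: the correction is -1.8 kcal/mol. Four in five corrections among 562 counted steps of this class fall between -2.0 kcal/mol and -1.7 kcal/mol; the median is -1.9 kcal/mol; the step told here lies inside that range. The electronic barrier of a further step, lowered by 1.9 kcal/mol, estimates the barrier with zero-point energy; the margin, 0.2 kcal/mol, was enough for at least four in five counted steps. Checked on this step itself: 4.6 kcal/mol from the rule, 4.7 kcal/mol from the calculation, a distance of 0.1 kcal/mol, inside the margin.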